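`C[C:5]1=[CH:7][CH:1]=[CH:9]C1.FC(F)C[CH:2]=[O:6]`

A student asks: when the group on C5 of a cyclopentadiene is changed, what happens to the barrier of its addition to an aldehyde, and what changes along with it?

Let us begin with the drawing, before any number. Here is the methyl member as a whole reaction: `C[C:5]1=[CH:7][CH:1]=[CH:9]C1.FC(F)C[CH:2]=[O:6]>>C[C@:5]12C[C@H:9]([CH:1]=[CH:7]1)[C@@H:2](CC(F)F)[O:6]2`. The diene is `C[C:5]1=[CH:7][CH:1]=[CH:9]C1`. Its five-membered ring holds the double bonds C7-C5 and C9-C1, and an unlabelled methylene carbon joins the two ends of the diene, C9 and C5. C5 carries the methyl group, while C9 carries a hydrogen. The aldehyde is `FC(F)C[CH:2]=[O:6]`, with the double bond C2-O6. Its carbon C2 carries a hydrogen and a methylene that leads on to a carbon with two fluorines.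

Two bonds form in every member: C9-C2 and C5-O6. The reacting atoms C5, C7, C1, C9, C2 and O6 form a ring of six atoms at the transition state. The product is `C[C@@:5]12[CH:7]=[CH:1][C@@H:9](C1)[C@@H:2](CC(F)F)[O:6]2`. Along the way C1-C7 rises to a double bond, while C9-C1 drops to a single bond, C7-C5 drops to a single bond and C2-O6 drops to a single bond.

The varied group therefore stands right on the atom that bonds to the aldehyde oxygen, and C9, at the other end of the diene, bonds to the carbonyl carbon. The aldehyde stays the same throughout. Beside the methyl member stand the methoxy member, `CO[C:5]1=[CH:7][CH:1]=[CH:9]C1`, the ethyl member, `CC[C:5]1=[CH:7][CH:1]=[CH:9]C1`, and the methoxycarbonyl member, `COC(=O)[C:5]1=[CH:7][CH:1]=[CH:9]C1`. As drawn, they fall into three groups. The methyl and ethyl members attach a saturated carbon to C5. The methoxy member attaches an oxygen, and in its product, `CO[C@:5]12[CH:7]=[CH:1][C@H:9](C1)[C@H:2](CC(F)F)[O:6]2`, C5 bears two oxygens: that of the methoxy group and O6. The methoxycarbonyl member attaches a carbonyl carbon directly to the diene.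

What might one make of this from the structures alone? The forecaster reasoned that the diene would feed electrons into the empty orbital of the aldehyde carbonyl. A diene richer in electrons should then meet a lower barrier, and one drained of electrons should meet a higher one. The methoxy group was thought to be the strongest donor of the four and to send density to C9. The forecaster argued that two oxygens on one carbon would stabilise the transition state. The methoxy member should therefore have the lowest barrier. Methyl and ethyl were thought to be weak donors with nearly the same electronic effect. The forecaster judged that ethyl would release slightly more electrons and would make a slight attractive contact with the aldehyde. The ethyl member should therefore lie just below the methyl member. The forecaster expected that the ester group would drain the diene and make C9 less reactive toward C2. The methoxycarbonyl member should have the highest barrier.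

Now to the calculation. For the energies, what follows is electronic energy at ωB97M-V/def2-TZVP on geometries from B3LYP-D3(BJ)/def2-SVP in the gas phase, with each barrier counted from the separated molecules, wherever nothing else is named. The members are compared by their exo transition states, and the endo ones are left out. The blind forecast that the barriers would rise in the order the methoxy member, the ethyl member, the methyl member and the methoxycarbonyl member holds as far as the calculation tells them apart: in rising order of the barrier in electronic energy above the separated molecules at ωB97M-V/def2-TZVP//B3LYP-D3(BJ)/def2-SVP in the gas phase: the methoxy member, 14.2 kcal/mol; the methyl member, 16.0 kcal/mol, and the ethyl member, 16.2 kcal/mol, about the same; the methoxycarbonyl member, 22.0 kcal/mol. Across the four members the calculation finds a range of 7.8 kcal/mol between the lowest and the highest value of the barrier in electronic energy above the separated molecules at ωB97M-V/def2-TZVP//B3LYP-D3(BJ)/def2-SVP in the gas phase in the series.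

Let us take one quantity at a time, beginning with the reaction energy of each member. In rising order of the reaction energy in electronic energy between the separate, relaxed molecules of the two sides at ωB97M-V/def2-TZVP//B3LYP-D3(BJ)/def2-SVP in the gas phase: the ethyl member, -16.6 kcal/mol, and the methyl member, -16.4 kcal/mol, and the methoxy member, -15.7 kcal/mol, about the same; the methoxycarbonyl member, -9.3 kcal/mol.

Now look at the transition states themselves. By bond order is meant the Wiberg bond order in the IAO basis, by charge the IAO charge, at B3LYP-D3(BJ)/def2-SVP. The transition state is central in all four members. How do the two new bonds stand in each member? C9-C2 is further along than C5-O6 at the transition state of the methyl member, and at the transition state of the methoxy member, C5-O6 is less advanced than C9-C2. At the transition state of the ethyl member, C5-O6 is less advanced than C9-C2, and at the transition state of the methoxycarbonyl member, C9-C2 is further along than C5-O6.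

The distances come next. The optimised structures have 1.95 Å for C9-C2 and 2.17 Å for C5-O6 at the transition state of the methyl member, beside 1.91 Å for C9-C2 and 2.27 Å for C5-O6 at the transition state of the methoxy member. The other two have 1.96 Å for C9-C2 and 2.16 Å for C5-O6 at the transition state of the ethyl member, beside 1.91 Å for C9-C2 and 2.13 Å for C5-O6 at the transition state of the methoxycarbonyl member.

Does the C5-O6 distance at the transition state go along with the barrier?

Among the four members, in every pair that differs in both, the lower barrier in electronic energy above the separated molecules at ωB97M-V/def2-TZVP//B3LYP-D3(BJ)/def2-SVP in the gas phase goes with the longer C5-O6 distance at the transition state; in one further pair the barrier differs though that distance does not.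

Now the charges, beginning with O6, the oxygen of the aldehyde. The calculation has O6 with a charge of -0.51 e at the transition state of the methyl member, beside O6 with a charge of -0.56 e at the transition state of the methoxy member. The other two members have O6 with a charge of -0.51 e at the transition state of the ethyl member, beside O6 with a charge of -0.49 e at the transition state of the methoxycarbonyl member.

Then comes C5, the atom that carries the varied group. In rising order of the charge on C5 at the transition state: the methoxycarbonyl member, 0.09 e; the ethyl member, 0.16 e, and the methyl member, 0.16 e, about the same; the methoxy member, 0.32 e.

Does the charge on C5 at the transition state go along with the barrier?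

Among the four members, in every pair that differs in both, the lower barrier in electronic energy above the separated molecules at ωB97M-V/def2-TZVP//B3LYP-D3(BJ)/def2-SVP in the gas phase goes with the more positive charge on C5 at the transition state.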